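`F/[CH:4]=[CH:6]/[CH:2]=[CH2:9].O=C[CH:3]=[CH2:1]>>O=C[C@@H:3]1[C@@H:4](F)[CH:6]=[CH:2][CH2:9][CH2:1]1`

`F/[CH:4]=[CH:6]/[CH:2]=[CH2:9].NC(=O)[CH:3]=[CH2:1]>>NC(=O)[C@@H:3]1[C@@H:4](F)[CH:6]=[CH:2][CH2:9][CH2:1]1`

Read from left to right, both reactions drawn here are of one class: each is a Diels-Alder reaction.

The diene is the same in the formyl member and the carbamoyl member: a chain of four carbons, C4, C6, C2 and C9, drawn with double bonds C6-C4 and C9-C2 joined by the single bond C2-C6. Fluorine sits on C4, at one end of the chain, and C9 is the methylene at the other end. The partner in each case has the double bond C1-C3, with C1 a methylene end and C3 carrying the one group that differs. In the formyl member that group is an aldehyde, so the partner is acrolein. In the carbamoyl member it is a primary amide, so the partner is acrylamide. Each group joins C3 through its carbonyl carbon, and the amide has an amino group where the aldehyde has a hydrogen. Two bonds form: C9-C1 and C4-C3. As drawn, no bond breaks outright. C6-C4, C9-C2 and C1-C3 each drop to a single bond, and C2-C6 rises to a double bond. The changed group therefore stands directly on C3, an atom that takes on a new bond, and its own atoms stay outside the new ring. That ring has six atoms: C3, C4, C6, C2, C9 and C1. The products are cyclohexenes with fluorine on C4 and, on the neighbouring C3, the aldehyde in the formyl member and the primary amide in the carbamoyl member.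

The barriers are given in electronic energy, in the gas phase; each structure is the one optimised at B3LYP-D3(BJ)/def2-SVP, whatever the level of its energy; at 1.0 kcal/mol or less a gap counts as too close to call; both members' barriers are counted from the separated molecules.

At B3LYP-D3(BJ)/def2-SVP, the formyl member has a barrier of 9.6 kcal/mol and the carbamoyl member one of 9.0 kcal/mol: the two lie 0.6 kcal/mol apart, too close to call.

At ωB97M-V/def2-TZVP the calculation gives 17.1 kcal/mol for the formyl member and 15.8 kcal/mol for the carbamoyl member; the gap is 1.3 kcal/mol, and the lower barrier is the carbamoyl member's.

From B3LYP-D3(BJ)/def2-SVP to ωB97M-V/def2-TZVP the formyl member's barrier moves by +7.5 kcal/mol and the carbamoyl member's by +6.8 kcal/mol; with its sign, as the carbamoyl member's barrier less the formyl member's, the gap reads -0.6 kcal/mol and then -1.3 kcal/mol: a move of 0.7 kcal/mol.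

Across 3,504 counted pairs of 3,747 reactions in this class, a barrier's move has a median size of 6.8 kcal/mol, a gap's move one of 0.4 kcal/mol, and eight of ten gaps move by no more than 0.8 kcal/mol; the order that is called at B3LYP-D3(BJ)/def2-SVP, in 2,050 pairs, stands at ωB97M-V/def2-TZVP in 1,708, is turned round in 3 and is too close to call in 339; the count takes in this pair too.

Should a further pair of this class come up, take the gap at B3LYP-D3(BJ)/def2-SVP as the estimate of the gap at ωB97M-V/def2-TZVP, usually to within 0.8 kcal/mol; the barriers themselves move at least twice as far: 6.8 kcal/mol in the median against 0.4 kcal/mol; these numbers leave aside how near either level comes to the truth.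

With 0.7 kcal/mol, the move of this pair's gap lies within the allowance of 0.8 kcal/mol; too close to call at B3LYP-D3(BJ)/def2-SVP, the pair's order is called at ωB97M-V/def2-TZVP: the carbamoyl member has the lower barrier.

How often such an estimate holds was counted on some computed cases of the class; for further cases it may hold less often.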